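Bonds to make and break in `C[C:4]#[CH:7].Clc1cccc([S:5][OH:3])c1>>C[C:4](=[CH2:7])[S@:5](c1cccc(Cl)c1)=[O:3]`: C7-H3 forms, C4-S5 forms, and O3-H3 breaks, all in the one step as drawn, with H3 passing from oxygen to carbon and sulfur joining the other alkyne carbon. C7-C4 goes from a triple to a double bond.

Who is who, for later reference. The smaller molecule is propyne, a terminal alkyne. C4 is its inner alkyne carbon and carries the methyl group, and C7 is its outer alkyne carbon and carries one hydrogen. The partner is a sulfenic acid on a benzene ring. S5 is bonded to the ring and to O3, O3 carries H3 and nothing else, and the ring has a chlorine meta to the sulfur.

New in the product: C4 now bears S5, which puts the sulfur on the same carbon as the methyl group. C7 is now a methylene end with the former H3 as its second hydrogen. O3 has no hydrogen left and is drawn doubly bonded to S5, making the sulfur a sulfoxide centre on a vinyl group.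

Of this reaction's class 37 reactions are computed by us and summarised on a card (the numbers of one class's reactions, counted together); each is, as drawn, a syn addition of a sulfenic acid to an alkyne over five centres, giving the vinyl sulfoxide; these reactions all pair ethyne with a sulfenic acid, or a terminal alkyne with methanesulfenic acid or another sulfenic acid; their size: 10 to 16 non-hydrogen atoms in all. The card's reactions differ from one another in the group on the triple bond and the group on the sulfur of a sulfenic acid. Energies are electronic energies at ωB97M-V/def2-TZVP//B3LYP-D3(BJ)/def2-SVP in the gas phase; a barrier counts from the separated molecules. The card's median barrier is 13.1 kcal/mol, and eight of ten of its barriers lie between 11.6 kcal/mol and 16.1 kcal/mol. On its own members, one left out at a time, the card's estimate errs by 1.6 kcal/mol on the mean and stays within two kcal/mol for 73% of them. The other members' median gives this reaction 13.0 kcal/mol. Computed for this reaction itself, the barrier is 13.3 kcal/mol. Of the card's barriers eight in ten fill a range, and this one lies inside it. At 0.3 kcal/mol too low, the estimate's miss is smaller than the card's mean error of 1.6 kcal/mol. At the saddle point, C7-H3 spans 1.38 Å to 1.49 Å over the card's middle eight tenths, is estimated at 1.44 Å and calculated at 1.38 Å; C4-S5 spans 2.36 Å to 2.46 Å over the card's middle eight tenths, is estimated at 2.39 Å and calculated at 2.46 Å; O3-H3 spans 1.13 Å to 1.21 Å over the card's middle eight tenths, is estimated at 1.17 Å and calculated at 1.21 Å.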